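Look first at what sits on the reacting atoms. The step as drawn is `CC(C)/[CH:2]=[S+:9]/[O-:6].C[C:7]#[C:4]c1cccnc1>>CC(C)[C@H:2]1[S:9][O:6][C:4](c2cccnc2)=[C:7]1C`. On the left, C2 carries an isopropyl group and one hydrogen and is doubly bonded to S9. S9 carries O6, and the drawing puts the positive charge on S9 and the negative charge on O6. In the other partner, C7 and C4 are the two ends of a triple bond: C7 bears a methyl group, and C4 bears a pyridine ring.

What kind of step is this? As drawn, from left to right, this step is a 1,3-dipolar cycloaddition of a sulfine (a thiocarbonyl oxide) to an alkyne.

Which atoms meet? Read the product: C2 is now bonded to C7 and O6 to C4, so C2-C7 and O6-C4 are your two new bonds. C7-C4 drops to a double bond, and C2-S9 drops to a single bond. At the saddle point the reacting atoms form a ring of five atoms.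

That saddle point and the minima on both sides were optimised at B3LYP-D3(BJ)/def2-SVP in the gas phase. The other two levels, M06-2X/6-311+G(d,p) and ωB97X-D/def2-TZVP, are single points on those geometries. So you have two questions. What does each single point do to the barrier? And how high is the barrier at each level?

What follows is electronic energy at B3LYP-D3(BJ)/def2-SVP in the gas phase wherever nothing else is named, with each barrier counted from the complex of the two partners.

Take the shifts in turn, beginning with the first single point: set against B3LYP-D3(BJ)/def2-SVP, M06-2X/6-311+G(d,p)//B3LYP-D3(BJ)/def2-SVP raises the barrier, counted from the complex of the two partners, by 2.7 kcal/mol, both in electronic energy in the gas phase. And the second? Set against B3LYP-D3(BJ)/def2-SVP, ωB97X-D/def2-TZVP//B3LYP-D3(BJ)/def2-SVP raises the barrier, counted from the complex of the two partners, by 8.9 kcal/mol, both in electronic energy in the gas phase.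

Now for the barriers themselves, level by level. On the geometries optimised at B3LYP-D3(BJ)/def2-SVP, the saddle point's and those of the minima on both sides, the barrier in electronic energy above the complex of the two partners in the gas phase comes to 20.6 kcal/mol at B3LYP-D3(BJ)/def2-SVP, 23.3 kcal/mol at M06-2X/6-311+G(d,p) and 29.5 kcal/mol at ωB97X-D/def2-TZVP.

What about the two ends of the path? The calculation gives a reaction energy of -54.4 kcal/mol in electronic energy between the minima at the two ends of the path at B3LYP-D3(BJ)/def2-SVP in the gas phase. Next comes a reaction energy of -55.6 kcal/mol in electronic energy between the minima at the two ends of the path at M06-2X/6-311+G(d,p)//B3LYP-D3(BJ)/def2-SVP in the gas phase. The third entry is a reaction energy of -44.4 kcal/mol in electronic energy between the minima at the two ends of the path at ωB97X-D/def2-TZVP//B3LYP-D3(BJ)/def2-SVP in the gas phase.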